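I start with the drawing, `C=[CH:5][N:3](C)C.N/[N:8]=[CH:9]/N>>C=[CH:5][CH:9](N)[N:8](N)[N:3](C)C`. In the first partner, C5 carries the dimethylamino group through N3 and is also the inner carbon of a vinyl group, so the reacting carbon has a methylene end next door. In the second partner, N8 and C9 are joined by a double bond, and each of the two carries an amino group of its own. In the product, C5 is tied to C9 and N3 is tied to N8, while C9 keeps its amino group and N8 keeps its own. Here is the tally: C5-C9 forms, N3-N8 forms, N3-C5 breaks, and C9-N8 drops to a single bond. The dimethylamino group has moved from the vinyl carbon to N8, and the vinyl group now sits on C9. At the saddle point the reacting atoms form a ring of four atoms: C5, C9, N8 and N3.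

A barrier from a paper is of use to me once I know which level it belongs to. The saddle point and the minima on both sides were optimised at B3LYP-D3(BJ)/def2-SVP, and every other level used here is a single point on those structures. How high is the barrier to this swap? And how far apart do the figures lie from level to level?

Unless something else is named, an energy here is an electronic energy at B3LYP-D3(BJ)/def2-SVP in the gas phase, and a barrier is counted from the separated molecules. For this swap the calculation gives a 71.7 kcal/mol barrier in electronic energy above the separated molecules at B3LYP-D3(BJ)/def2-SVP in the gas phase.

I take the other levels one functional at a time. The saddle point then comes with an 80.1 kcal/mol barrier in electronic energy above the separated molecules at B3LYP/def2-SVP//B3LYP-D3(BJ)/def2-SVP in the gas phase. Next stands a 78.4 kcal/mol barrier in electronic energy above the separated molecules at M06-2X/def2-TZVP//B3LYP-D3(BJ)/def2-SVP in the gas phase. The third single point gives a 76.5 kcal/mol barrier in electronic energy above the separated molecules at ωB97M-V/def2-TZVP//B3LYP-D3(BJ)/def2-SVP in the gas phase.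

How far does each of these sit from the figure at the level that supplied the structures? In the same order, going from B3LYP-D3(BJ)/def2-SVP to B3LYP/def2-SVP//B3LYP-D3(BJ)/def2-SVP, in electronic energy in the gas phase, raises the barrier, counted from the separated molecules, by 8.4 kcal/mol. Then, going from B3LYP-D3(BJ)/def2-SVP to M06-2X/def2-TZVP//B3LYP-D3(BJ)/def2-SVP, in electronic energy in the gas phase, raises the barrier, counted from the separated molecules, by 6.7 kcal/mol. And going from B3LYP-D3(BJ)/def2-SVP to ωB97M-V/def2-TZVP//B3LYP-D3(BJ)/def2-SVP, in electronic energy in the gas phase, raises the barrier, counted from the separated molecules, by 4.8 kcal/mol.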